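In `COC(=O)O[C:9]1=[CH:7][CH:1]=[CH:3][C@H:4]1[SiH3:5]>>COC(=O)O[C:9]1=[CH:4][C@H:3]([SiH3:5])[CH:1]=[CH:7]1`, the silyl group, its silicon Si5 carrying three hydrogens, sits on C4, the one saturated carbon of the five-membered ring, which also bears one hydrogen. As drawn, from left to right, this step is a [1,5]-sigmatropic shift of a silyl group around a cyclopentadiene ring. The two ring neighbours of C4 are unlike as drawn. C9 carries the oxygen of a methyl carbonate group and no hydrogen, whereas C3 carries one hydrogen. The carbonate oxygen is joined to a carbonyl carbon that ends in a methoxy group, and none of these atoms appears among the bonds that change. The reactant `COC(=O)O[C:9]1=[CH:7][CH:1]=[CH:3][C@H:4]1[SiH3:5]` has two ring double bonds, one between C9 and C7 and one between C1 and C3. The single bond C1-C7 links them, and C9, C7, C1 and C3 make up a conjugated run of four carbons closed by C4. At silicon one bond breaks and one forms: Si5-C4 breaks, Si5-C3 forms, and the silyl group passes from C4 to the adjacent carbon C3. In the ring four bonds change their order. C3-C1 drops to a single bond and C7-C9 drops to a single bond; C4-C9 rises to a double bond and C1-C7 rises to a double bond. The product `COC(=O)O[C:9]1=[CH:4][C@H:3]([SiH3:5])[CH:1]=[CH:7]1` has its saturated ring carbon at C3, which bears the silyl group and one hydrogen, while C4 is now doubly bonded to C9, which keeps the carbonate oxygen. Gas phase, electronic energies, barriers from the reactant at its lowest located minimum; the geometries come from B3LYP-D3(BJ)/def2-SVP. From B3LYP/def2-SVP to B3LYP-D3(BJ)/def2-SVP this step's barrier goes from 15.3 kcal/mol to 15.1 kcal/mol: by -0.2 kcal/mol. Among the 212 steps of its class computed alike the median move is -0.4 kcal/mol; between -1.1 kcal/mol and +0.4 kcal/mol lie eight of ten: this step lies inside that span. A small median move, -0.4 kcal/mol: on a next step of this class computed alike allow for 0.8 kcal/mol around the barrier at B3LYP/def2-SVP with the median added: so near the sum came to the barrier at B3LYP-D3(BJ)/def2-SVP in eight of ten or more of these steps. For this step the sum is 14.9 kcal/mol and the barrier at B3LYP-D3(BJ)/def2-SVP 15.1 kcal/mol: 0.2 kcal/mol apart, within the allowance.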